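The bonds to make in `C=C[N:6]=[N+:1]=[N-:2].Fc1cccc([C:4]#[CH:5])c1>>C=C[n:6]1[n:1][n:2][c:4](-c2cccc(F)c2)[cH:5]1` are N6-C5 and N2-C4, and no bond is drawn as breaking.

As drawn, from left to right, this step is a 1,3-dipolar cycloaddition of an azide to an alkyne.

Partner A is `C=C[N:6]=[N+:1]=[N-:2]`, which bears N1, N2 and N6, and partner B is `[CH:5]#[C:4]c1cccc(F)c1`, which bears C4 and C5.

Look at what sits on the reacting atoms. N6 carries the vinyl group, N1 stands in the middle of the azide chain, and N2 is its open end. C4 carries the fluorophenyl ring and C5 carries a hydrogen. The product is a five-membered ring with the vinyl group on one nitrogen and the fluorophenyl ring on a carbon.

The drawing leaves some questions open. Do the two new bonds grow at once or one at a time? Does either get a head start? Does one partner hand electrons to the other, and what does each have to pay in bending?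

Charges are IAO charges and bond orders are Wiberg bond orders in the IAO basis, at B3LYP-D3(BJ)/def2-SVP.

Take the timing. The path runs in one stage, and along the path N2-C4 and N6-C5 change together. At the saddle point the calculation has 2.18 Å for N6-C5 and 2.22 Å for N2-C4 at the transition state. The finished ring has an N6-C5 distance of 1.36 Å at the product end of the path and an N2-C4 distance of 1.37 Å.

How far has each bond come? N6-C5 stands at 22% of its change in bond order at the transition state, and N2-C4 stands at 21% of its change in bond order. The same structure has an N6-C5 bond order of 0.28 and an N2-C4 bond order of 0.28. N6-C5 and N2-C4 are about equally far along at the transition state. In the old links of the two partners, the saddle point has an N1-N2 bond order of 2.14 at the transition state and a C5-C4 bond order of 2.49.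

Where does that put the saddle point between reactant and product? On average the two forming bonds stand at 22% of their change in bond order, and the transition state is early.

Do electrons cross over by then? The saddle point carries a net charge of -0.02 e on partner A at the transition state and a net charge of 0.02 e on partner B at the transition state.

Now the climb. Here the level is ωB97M-V/def2-TZVP//B3LYP-D3(BJ)/def2-SVP in the gas phase, energies are told in free energy (low modes after Grimme, 1 M) and a barrier is measured from the complex of the two partners, save where something else is named. For this step the calculation gives a barrier of 25.8 kcal/mol at ωB97M-V/def2-TZVP//B3LYP-D3(BJ)/def2-SVP in the gas phase, in free energy (low modes after Grimme, 1 M), above the complex of the two partners.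

What does it cost to bend each partner into shape? The electronic distortion energy of partner A at B3LYP-D3(BJ)/def2-SVP in the gas phase, 17.7 kcal/mol, is larger than that of partner B, 9.1 kcal/mol. Set against that cost, the calculation finds an electronic interaction energy of -11.7 kcal/mol between the two distorted partners at the transition state at B3LYP-D3(BJ)/def2-SVP in the gas phase.

Where does the step end, once the ring has closed? The path closes with a -62.3 kcal/mol reaction energy at ωB97M-V/def2-TZVP//B3LYP-D3(BJ)/def2-SVP in the gas phase, in free energy (low modes after Grimme, 1 M), between the minima at the two ends of the path.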